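One group is swapped between the two reactions. The diene `C[C:2]1=[CH:8][CH:4]=[CH:9]C1` meets `[CH2:1]=[CH:7]C=O` in the formyl member and `[CH2:1]=[CH:7][N+](=O)[O-]` in the nitro member. The formyl or nitro group stands on C7, an atom that gains a bond. The methyl group on C2 and the five-membered ring of the diene are common to both members. In the same step, C2-C1 and C9-C7 form, C8-C4 rises to a double bond, and C2-C8, C4-C9 and C1-C7 each drop to a single bond. What does the swap do to the barrier? What does it do at C7 and its new bond, and what at the other new bond? How evenly do the two bonds form?

The barrier comes first. Energies are given in electronic energy at ωB97M-V/def2-TZVP//B3LYP-D3(BJ)/def2-SVP in the gas phase, unless something else is named, and a barrier is counted from the separated molecules. The members are compared by their exo transition states, and the endo ones are left out. Going from the nitro member to the formyl member raises the barrier in electronic energy above the separated molecules at ωB97M-V/def2-TZVP//B3LYP-D3(BJ)/def2-SVP in the gas phase by 1.4 kcal/mol, from 11.4 kcal/mol to 12.8 kcal/mol.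

Now the transition states, one bond at a time. The varied group sits on C7. The bond to ask about next is C9-C7, with C2-C1 as its partner. The charges are IAO charges and the bond orders are of Wiberg's kind, in the IAO basis, at B3LYP-D3(BJ)/def2-SVP. Which of the two new bonds has come further in the formyl member? At the transition state of the formyl member, C9-C7 is less advanced than C2-C1.

How evenly do the two members change their bonds? The calculation expresses this as a synchronicity: the synchronicity at the transition state of the nitro member, 0.81, is larger than that at the transition state of the formyl member, 0.75.

What of the overall progress of the forming bonds, and of the two diene carbons that receive them? The two members are about the same in the mean share of their change in bond order that the two forming bonds have made, the charge on C2 and the charge on C9, all at the transition state. And where on the path does the saddle point stand? In the calculation, the transition state is early in both members.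

That leaves the two carbons of the alkene partner. What charge sits on the atom that bears the varied group? The charge on C7 at the transition state of the formyl member, -0.21 e, is more negative than that at the transition state of the nitro member, -0.13 e. At the methylene end of the same double bond, the formyl member shows -0.25 e on C1 at the transition state of the formyl member, and the nitro member shows -0.27 e on C1 at the transition state of the nitro member.

Where does each step end? The formyl member arrives at the bicyclic product `C[C@:2]12[CH:8]=[CH:4][C@H:9](C1)[C@H:7](C=O)[CH2:1]2`, and the nitro member at `C[C@@:2]12[CH:8]=[CH:4][C@@H:9](C1)[C@@H:7]([N+](=O)[O-])[CH2:1]2`. Both products carry the varied group on C7. As for the energy of the whole step, the reaction energy in electronic energy between the separate, relaxed molecules of the two sides at ωB97M-V/def2-TZVP//B3LYP-D3(BJ)/def2-SVP in the gas phase for the formyl member, -29.0 kcal/mol, is higher than that for the nitro member, -34.3 kcal/mol.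

How do the two barriers compare at the level used to optimise the geometries? In the calculation, the barrier in electronic energy above the separated molecules at B3LYP-D3(BJ)/def2-SVP in the gas phase for the nitro member, 4.9 kcal/mol, is lower than that for the formyl member, 6.5 kcal/mol.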